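`C[c:1]1[n:9][n:5][n:2](-c2ccc(-c3ccc(F)cc3)cc2)[n:8]1`

How high is the barrier of the step below, and what becomes of that number as the kind of energy and the starting point of the count are varied? A methyl group sits on C1 of the five-membered ring. N2 carries a biaryl group whose outer ring bears a fluorine. The ring runs C1, N9, N5, N2, N8 and back to C1, with N8 between the two substituted atoms. The reaction as drawn is `C[c:1]1[n:9][n:5][n:2](-c2ccc(-c3ccc(F)cc3)cc2)[n:8]1>>C[C:1]#[N+:8][N-:2]c1ccc(-c2ccc(F)cc2)cc1.[N:9]#[N:5]`. As drawn, from left to right, this step is a loss of dinitrogen from a 2,5-disubstituted tetrazole to a nitrile imine. Two bonds break, C1-N9 and N2-N5. Atoms N5 and N9 depart as dinitrogen, while C1, N8 and N2 stay in a chain with the methyl group at one end and the biaryl group at the other. C1-N8 is drawn as a triple bond on the product side.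

From the structures one would expect the cost to lie in giving up the stabilisation of the ring and stretching two sigma bonds in one transition state. The forecaster reasoned that the gain from the triple bond of dinitrogen and from the nitrile imine would arrive only late on the path. The forecaster expected the methyl group and the biaryl group each to ease the barrier slightly. The products should lie above the reactant in electronic energy. The forecaster reasoned that dinitrogen and the conjugation of the nitrile imine with the biaryl group would recover much of the cost, but that some of it would remain.

The level is ωB97M-V/def2-TZVP//B3LYP-D3(BJ)/def2-SVP in the gas phase and the energies are given in electronic energy, unless something else is named; a barrier is counted from the reactant at its lowest located minimum. The calculation gives a barrier of 46.8 kcal/mol in electronic energy above the reactant at its lowest located minimum at ωB97M-V/def2-TZVP//B3LYP-D3(BJ)/def2-SVP in the gas phase. On the height of this saddle point, the blind forecast of 40.0 kcal/mol for the barrier in electronic energy above the reactant at its lowest located minimum at ωB97M-V/def2-TZVP//B3LYP-D3(BJ)/def2-SVP in the gas phase came out 6.8 kcal/mol too low.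

Zero-point energy is the vibrational energy that a molecule keeps even in its lowest state. With this term, the saddle point stands at a barrier of 43.1 kcal/mol in electronic energy with zero-point energy above the reactant at its lowest located minimum at ωB97M-V/def2-TZVP//B3LYP-D3(BJ)/def2-SVP in the gas phase. Enthalpy is the next kind, with a barrier of 43.8 kcal/mol in enthalpy above the reactant at its lowest located minimum at ωB97M-V/def2-TZVP//B3LYP-D3(BJ)/def2-SVP in the gas phase. Free energy comes after it, with a barrier of 42.5 kcal/mol in free energy (harmonic, 1 atm) above the reactant at its lowest located minimum at ωB97M-V/def2-TZVP//B3LYP-D3(BJ)/def2-SVP in the gas phase. Going from electronic energy to free energy (harmonic, 1 atm) at B3LYP-D3(BJ)/def2-SVP in the gas phase lowers the barrier, counted from the reactant at its lowest located minimum, by 4.3 kcal/mol. The treatment of the low modes is the next thing to vary, and it yields a barrier of 42.5 kcal/mol in free energy (low modes after Grimme, 1 atm) above the reactant at its lowest located minimum at ωB97M-V/def2-TZVP//B3LYP-D3(BJ)/def2-SVP in the gas phase. Under a change of standard state the figure stands as a barrier of 42.5 kcal/mol in free energy (low modes after Grimme, 1 M) above the reactant at its lowest located minimum at ωB97M-V/def2-TZVP//B3LYP-D3(BJ)/def2-SVP in the gas phase.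

What of the starting point? The path has an end of its own, which gives a barrier of 46.8 kcal/mol in electronic energy above the minimum at the reactant end of the path at ωB97M-V/def2-TZVP//B3LYP-D3(BJ)/def2-SVP in the gas phase.

The step leads to a reaction energy in electronic energy between the minima at the two ends of the path at ωB97M-V/def2-TZVP//B3LYP-D3(BJ)/def2-SVP in the gas phase that comes to 20.3 kcal/mol. Beside it stands a reaction energy in electronic energy between the minima at the two ends of the path at B3LYP-D3(BJ)/def2-SVP in the gas phase that comes to 18.2 kcal/mol. The final figure is a reaction energy in electronic energy between the separate, relaxed molecules of the two sides at ωB97M-V/def2-TZVP//B3LYP-D3(BJ)/def2-SVP in the gas phase that comes to 22.5 kcal/mol. The blind forecast of 21.0 kcal/mol for the reaction energy in electronic energy between the separate, relaxed molecules of the two sides at ωB97M-V/def2-TZVP//B3LYP-D3(BJ)/def2-SVP in the gas phase came out 1.5 kcal/mol too low, which counts as a hit.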